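Which groups sit around the reacting atoms in `CCO[C:7]1=[CH:5][C@@:1](C)([C:2](C)=O)[CH:3]=[CH:8]1>>CCO[C:7]1=[CH:8][CH:3]=[C:1](C)[C@@H:5]1[C:2](C)=O`? The ring has five carbons: C7, C5, C1, C3 and C8. C1 is the one saturated ring carbon and carries a methyl group and an acetyl group, whose carbonyl carbon is C2. Its neighbour C5 bears one hydrogen and is double-bonded to C7, which carries the ethoxy group. On the other side of C1, C3 is double-bonded to C8.

What must change? C2-C1 breaks and C2-C5 forms, so the acetyl group moves from C1 to C5. C1-C3 and C7-C8 each rise to a double bond, while C5-C7 and C8-C3 each drop to a single bond. The step drawn here, read from left to right, is a [1,5]-sigmatropic shift of an acyl group around a cyclopentadiene ring.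

How high should the climb be? The forecaster reasoned that C2 could bridge C1 and C5 and that the carbonyl could accept electron density from the ring. It expected this to bring the barrier well below what a methyl shift would need. An ethoxy donor should make the ring still more willing to give electrons to the bridging carbon.

And on which side should the balance lie? The forecaster expected the product to lie below the reactant. It reasoned that the ethoxy group would then sit at a terminus of the conjugated diene and that C1 would carry its methyl group as an alkene substituent. A tertiary centre at C5 should also be easier to bear than the quaternary centre at C1.

How high is the saddle point? Unless the sentence names something else, read every energy as electronic energy at ωB97M-V/def2-TZVP on geometries from B3LYP-D3(BJ)/def2-SVP in the gas phase and every barrier as measured from the reactant at its lowest located minimum. The climb comes out as a 32.6 kcal/mol barrier in electronic energy above the reactant at its lowest located minimum at ωB97M-V/def2-TZVP//B3LYP-D3(BJ)/def2-SVP in the gas phase. The blind forecast of 24.0 kcal/mol for the barrier in electronic energy above the reactant at its lowest located minimum at ωB97M-V/def2-TZVP//B3LYP-D3(BJ)/def2-SVP in the gas phase came out 8.6 kcal/mol too low.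

What do other levels make of the same saddle point? The barrier in electronic energy above the reactant at its lowest located minimum in the gas phase, always with the saddle point and the minima on both sides as optimised at B3LYP-D3(BJ)/def2-SVP, comes to 28.4 kcal/mol at B3LYP-D3(BJ)/def2-SVP, 31.7 kcal/mol at ωB97X-D/6-311+G(d,p), 31.6 kcal/mol at ωB97X-D/def2-TZVP and 32.6 kcal/mol at ωB97M-V/def2-TZVP. Taken one at a time, going from B3LYP-D3(BJ)/def2-SVP to ωB97X-D/6-311+G(d,p)//B3LYP-D3(BJ)/def2-SVP, in electronic energy in the gas phase, raises the barrier, counted from the reactant at its lowest located minimum, by 3.3 kcal/mol. In the same way, going from B3LYP-D3(BJ)/def2-SVP to ωB97X-D/def2-TZVP//B3LYP-D3(BJ)/def2-SVP, in electronic energy in the gas phase, raises the barrier, counted from the reactant at its lowest located minimum, by 3.2 kcal/mol.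

What does a surrounding continuum do to the climb? The barrier, counted from the reactant at its lowest located minimum, moves by 0.8 kcal/mol on the way from the gas phase into a conductor-like polarizable continuum model of acetonitrile, at B3LYP-D3(BJ)/def2-SVP, in electronic energy: the two values count as about the same. With the second model of that solvent, the barrier, counted from the reactant at its lowest located minimum, moves by 0.8 kcal/mol on the way from the gas phase into the SMD (solvation model based on density) continuum model of acetonitrile, at B3LYP-D3(BJ)/def2-SVP, in electronic energy: the two values count as about the same. Turning to the other solvent, the barrier, counted from the reactant at its lowest located minimum, moves by 0.4 kcal/mol on the way from the gas phase into a conductor-like polarizable continuum model of toluene, at B3LYP-D3(BJ)/def2-SVP, in electronic energy: the two values count as about the same. Its second model closes the series: the barrier, counted from the reactant at its lowest located minimum, moves by 0.1 kcal/mol on the way from the gas phase into the SMD (solvation model based on density) continuum model of toluene, at B3LYP-D3(BJ)/def2-SVP, in electronic energy: the two values count as about the same.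

Where does the step lead? The step ends with a -4.5 kcal/mol reaction energy in electronic energy between the minima at the two ends of the path at ωB97M-V/def2-TZVP//B3LYP-D3(BJ)/def2-SVP in the gas phase. The calculation finds a -6.3 kcal/mol reaction energy in electronic energy between the minima at the two ends of the path at B3LYP-D3(BJ)/def2-SVP in the gas phase. It also gives a -1.6 kcal/mol reaction energy in electronic energy between the reactant and the product, each at its lowest located minimum at ωB97M-V/def2-TZVP//B3LYP-D3(BJ)/def2-SVP in the gas phase. The blind forecast of -5.0 kcal/mol for the reaction energy in electronic energy between the reactant and the product, each at its lowest located minimum at ωB97M-V/def2-TZVP//B3LYP-D3(BJ)/def2-SVP in the gas phase came out 3.4 kcal/mol too low.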